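Let us start with what the drawing gives us, the vinyl member as a whole: `C=C/[CH:6]=[N+:8](\C)[CH2-:7].N#CC[CH:3]=[CH2:2]>>C=C[C@@H:6]1[N:8](C)[CH2:7][C@H:3](CC#N)[CH2:2]1`. The dipole is `C=C/[CH:6]=[N+:8](\C)[CH2-:7]`, with N8 in the middle bearing a methyl group and with C6 and C7 as its two ends. C7 is a methylene end, and C6 carries one hydrogen and the vinyl group. The alkene is `N#CC[CH:3]=[CH2:2]`. We see that C2 is its methylene end and that C3 carries the cyanomethyl group, with the cyano group one saturated carbon away from the double bond. Two bonds form, C6-C2 and C7-C3. The product `C=C[C@H]1C[C@@H](CC#N)CN1C` has a five-membered ring.

Now we make the one change. We take the vinyl group off C6 and put an acetyl group there: `C/[N+:8]([CH2-:7])=[CH:6]\[C:9](C)=O`. The alkene stays as it is. The changed group sits directly on a reacting atom, C6, the atom that bonds to C2.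

The forecaster reasoned that the barrier would depend on how nucleophilic the two ends of the dipole would stay. The forecaster reasoned that an acetyl group would pull charge away from C6 and would lower the filled frontier orbital of the dipole. It thought that this delocalization would be partly lost on the way to the transition state. A vinyl group should be a much weaker acceptor, and it should leave C6 the better donor toward C2. The forecaster expected the vinyl member to have the lower barrier and guessed the size of the gap as well.

Unless something else is named, an energy here is an electronic energy at ωB97M-V/def2-TZVP on geometries from B3LYP-D3(BJ)/def2-SVP in the gas phase and a barrier is counted from the separated molecules. On the direction, the blind forecast that the vinyl member would have the lower barrier holds: the barrier in electronic energy above the separated molecules at ωB97M-V/def2-TZVP//B3LYP-D3(BJ)/def2-SVP in the gas phase for the vinyl member, -2.0 kcal/mol, is lower than that for the acetyl member, 2.6 kcal/mol. As for the size of the gap, the blind forecast of 3.0 kcal/mol for the gap by which the vinyl member would lie below the other, both barriers taken in electronic energy above the separated molecules at ωB97M-V/def2-TZVP//B3LYP-D3(BJ)/def2-SVP in the gas phase, came out 1.6 kcal/mol too small, which counts as a hit. For the pair as a whole, the barrier in electronic energy above the separated molecules at ωB97M-V/def2-TZVP//B3LYP-D3(BJ)/def2-SVP in the gas phase of the vinyl member lies 4.6 kcal/mol below that of the acetyl member.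

We turn to each transition state, where the reacting atoms form a ring of five atoms. The vinyl one is endo, and the acetyl one is endo and s-cis. Bond orders are Wiberg bond orders in the IAO basis, at B3LYP-D3(BJ)/def2-SVP. The varied group stands on C6. The bond to ask about next is C6-C2. C6-C2 has covered 23% of the way to its product bond order at the transition state of the vinyl member, and C6-C2 has covered 28% of the way to its product bond order at the transition state of the acetyl member. The other forming bond, C7-C3, joins the methylene end of the dipole to C3. The share of its change in bond order that C7-C3 has made at the transition state of the acetyl member, 34%, is larger than that at the transition state of the vinyl member, 28%.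

Now we look at both forming bonds at once. The mean share of their change in bond order that the two forming bonds have made at the transition state of the acetyl member, 31%, is larger than that at the transition state of the vinyl member, 25%. On the position of the transition state, the transition state is early in both members. How evenly do the two forming bonds change in each member? The synchronicity at the transition state of the acetyl member, 0.89, and that at the transition state of the vinyl member, 0.90, are about the same.

Where does the step end? The reaction energy in electronic energy between the separate, relaxed molecules of the two sides at ωB97M-V/def2-TZVP//B3LYP-D3(BJ)/def2-SVP in the gas phase for the acetyl member, -61.8 kcal/mol, is higher than that for the vinyl member, -71.9 kcal/mol. The last line on the board takes the barriers at the level of the geometry optimisation: the barrier in electronic energy above the separated molecules at B3LYP-D3(BJ)/def2-SVP in the gas phase for the vinyl member, -4.5 kcal/mol, is lower than that for the acetyl member, -1.0 kcal/mol.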